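`C[C:6](=[CH2:3])[CH:9]=[O:2].C1C[CH:5]=[CH:7]O1`

Look with me at the bonds that have to be made. C3-C5 forms, and O2-C7 forms; those are the two new bonds, and no bond is broken outright. Around them the drawn structures shift: C3-C6 drops to a single bond, C9-O2 drops to a single bond, C5-C7 drops to a single bond, and C6-C9 rises to a double bond.

Who brings which atoms? One partner is `C[C:6](=[CH2:3])[CH:9]=[O:2]`, an aldehyde whose carbonyl carbon C9 is bonded to C6, and C6 carries a methyl group and the methylene end C3. The other partner is `C1C[CH:5]=[CH:7]O1`, a five-membered ring with one oxygen atom, in which C7 is bonded to that ring oxygen and C5 is its neighbour across the double bond. The product is `C[C:6]1=[CH:9][O:2][C@H:7]2OCC[C@H:5]2[CH2:3]1`. You can trace a new six-membered ring in it, running through O2, C9, C6, C3, C5 and C7, and it shares the C5-C7 edge with the five-membered ring. At the saddle point the reacting atoms form a ring of six atoms, and the arrangement is endo.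

What is open? Where on the path does the top of the energy profile lie? How high is it? And do the carbon-carbon bond and the carbon-oxygen bond change together, or one after the other?

We need two conventions. On bonding, the bond orders are of Wiberg's kind, in the IAO basis and the charges are IAO charges. On energies, energies are given in electronic energy at B3LYP-D3(BJ)/def2-SVP in the gas phase, unless something else is named, and a barrier is counted from the complex of the two partners.

Now walk along the path from the reactant end. Where is the top? The search for the saddle point says that the transition state lies at 38% of the stretch of the path in which the bonds change. Keep your eye on the two gaps that have to close, the one between C3 and C5 and the one between O2 and C7. In the calculation, at 38% of the stretch of the path in which the bonds change the electronic energy at B3LYP-D3(BJ)/def2-SVP in the gas phase is 17.8 kcal/mol above the complex of the two partners, with C3-C5 at 1.99 Å (bond order 0.50), O2-C7 at 2.40 Å (0.17).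

How high is that, stated as a barrier? The geometry's own level gives a 17.8 kcal/mol barrier in electronic energy above the complex of the two partners at B3LYP-D3(BJ)/def2-SVP in the gas phase. Beside it stands the single-point result, a 23.4 kcal/mol barrier in electronic energy above the complex of the two partners at ωB97M-V/def2-TZVP//B3LYP-D3(BJ)/def2-SVP in the gas phase.

Next, go on toward the product end and look at the same two contacts again, and at the energy. There, at 97% of the stretch of the path in which the bonds change the electronic energy at B3LYP-D3(BJ)/def2-SVP in the gas phase is 14.5 kcal/mol below the complex of the two partners, with C3-C5 at 1.54 Å (bond order 0.98), O2-C7 at 1.62 Å (0.80).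

That leaves the question of sequence. Compare for yourself the two contacts at each of the two stops you have just seen. As for the answer that the computed path itself returns, along the path O2-C7 lags behind C3-C5.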